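`N#Cc1ccc([C@@H:8]2[CH:9]=[CH:2][CH2:6][C:7](=O)[O:5]2)cc1>>N#Cc1ccc(/[CH:8]=[CH:9]\[CH:2]=[CH2:6])cc1.O=[C:7]=[O:5]`

`O=[C:7]1[CH2:6][CH:2]=[CH:9][C@H:8](C2CCCC2)[O:5]1>>O=[C:7]=[O:5].C1CCC(/[CH:8]=[CH:9]\[CH:2]=[CH2:6])C1`

As drawn, from left to right, either reaction is a retro-hetero-Diels-Alder loss of carbon dioxide from a 3,6-dihydro-2-pyranone to a diene.

In both reactions the same ring is taken apart: a six-membered cyclic ester with one carbon-carbon double bond. Going round it, O5 is bonded to the carbonyl carbon C7, C7 to the methylene carbon C6, C6 to the alkene carbon C2, C2 by the double bond to C9, C9 to C8, and C8 back to O5. C8 bears one hydrogen and the group that varies. Two bonds break, C6-C7 and C8-O5, and the ring opens at these two places. C6-C2 rises to a double bond, C9-C8 rises to a double bond, and C2-C9 drops to a single bond. O5-C7 rises to a double bond. The products are carbon dioxide, made up of C7, O5 and the carbonyl oxygen, and a diene whose chain runs C8, C9, C2, C6, with C6 as a methylene end. The one group changed stands on C8, an atom that loses its bond to O5 and gains double-bond character toward C9. The 4-cyanophenyl member carries there a benzene ring joined through one ring carbon, with the cyano group para to that point of attachment and so further off from C8. In the cyclopentyl member the group is a saturated ring of five carbons, joined through one of them. Either group stays on C8 in the diene.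

Each structure is the one optimised at B3LYP-D3(BJ)/def2-SVP, whatever the level of its energy; two barriers that lie 1.0 kcal/mol or less apart count as too close to call; a barrier means, for both members, the height above the reactant at its lowest located minimum; electronic energy and the gas phase hold for every barrier here. The barriers at B3LYP/def2-SVP are 39.3 kcal/mol for the 4-cyanophenyl member and 43.3 kcal/mol for the cyclopentyl member; between the two lies a gap of 4.0 kcal/mol, the 4-cyanophenyl member being the lower. At B3LYP-D3(BJ)/def2-SVP one finds a barrier of 38.1 kcal/mol for the 4-cyanophenyl member and of 43.4 kcal/mol for the cyclopentyl member; the gap is 5.3 kcal/mol, and the lower barrier is the 4-cyanophenyl member's. Set against B3LYP/def2-SVP, B3LYP-D3(BJ)/def2-SVP moves the 4-cyanophenyl member's barrier by -1.2 kcal/mol and the cyclopentyl member's by +0.1 kcal/mol; the gap between the two, counted as the cyclopentyl member's barrier less the 4-cyanophenyl member's, changes from +4.0 kcal/mol to +5.3 kcal/mol, by 1.3 kcal/mol. For the 387 pairs counted in this class, which 306 reactions make up, by size, the median move is 0.9 kcal/mol for a barrier and 0.4 kcal/mol for a gap, and eight gaps of ten move by 1.0 kcal/mol or less; 253 of the pairs have a gap that is called at B3LYP/def2-SVP: at B3LYP-D3(BJ)/def2-SVP the order is kept in 236 of these, turned round in none and too close to call in 17; this pair is one of those counted. With a further pair of the class in view, carry the gap over from B3LYP/def2-SVP to B3LYP-D3(BJ)/def2-SVP unchanged and allow 1.0 kcal/mol, which covers eight cases of ten; against a gap's 0.4 kcal/mol, a barrier's own median move is 0.9 kcal/mol: twice as much or more; what is counted is how the change of level carries through a pair, not the error of either level. With 1.3 kcal/mol, the move of this pair's gap lies beyond the 1.0 kcal/mol that eight of ten keep; the 4-cyanophenyl member has the lower barrier at B3LYP/def2-SVP and at B3LYP-D3(BJ)/def2-SVP alike: the order holds.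

How often such an estimate holds was counted on some computed cases of the class; for further cases it may hold less often.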